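In `C/[N:2]=[N+:4](\C)[N-:6]C(=O)C(F)F.C[C:9]#[CH:1]>>C[N:2]1[N:4](C)[N:6](C(=O)C(F)F)[CH:1]=[C:9]1C`, two bonds have to be made, N2-C9 and N6-C1, and what has to be given up is a share of two multiple bonds: N2-N4 drops to a single bond, and the triple bond C9-C1 becomes a double bond. As drawn, from left to right, this step is a 1,3-dipolar cycloaddition of an azimine to an alkyne. The azimine is an open chain of three nitrogen atoms. N2, at one end, bears a methyl group. N4, the middle atom, carries the formal positive charge and a methyl group of its own. N6, at the other end, carries the formal negative charge and bears a difluoroacetyl group, whose carbonyl carbon is bonded directly to it. The alkyne is propyne: C1 is the terminal carbon with its hydrogen, and C9 bears the methyl group. The new bonds join the methyl-bearing C9 to the methyl-bearing N2, and C1 to the acylated N6. The product carries no formal charge, and its five-membered ring holds the three nitrogen atoms in a row. The zero of every barrier is the separated molecules; every structure stays as optimised in the gas phase; a solvent model changes the energy alone; every barrier here is an electronic energy at B3LYP-D3(BJ)/def2-SVP. In the gas phase this step's barrier is 7.6 kcal/mol; in a conductor-like polarizable continuum model of acetonitrile it is 12.8 kcal/mol, and the shift is +5.2 kcal/mol. Across the 406 steps counted in this class, eight of ten shifts lie from +1.4 kcal/mol to +5.9 kcal/mol, around a median of +3.6 kcal/mol; this step belongs to those counted and lies within that span. Turning to a further step of this class, add 3.6 kcal/mol to its barrier in the gas phase to estimate the one in the conductor-like model of acetonitrile, the margin being 2.3 kcal/mol, the farthest that the span runs from its median; that margin is on the change of medium alone; more than half of the median shift is margin here (2.3 kcal/mol of 3.6 kcal/mol): the direction carries to a further step, the size much less so. With this step's own numbers the rule reads 7.6 kcal/mol plus 3.6 kcal/mol, or 11.2 kcal/mol; the calculation in the conductor-like model of acetonitrile gives 12.8 kcal/mol; the two lie 1.6 kcal/mol apart, inside the margin; with nothing added the gap would be 5.2 kcal/mol.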